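`C1CC1[C:3]([CH:2]=[CH2:9])=[CH2:1].O=C[CH:4]=[CH2:6]`

I start with the ring. Six atoms take part: C1, C3, C2, C9, C6 and C4. Four come from the diene `[CH2:9]=[CH:2][C:3](=[CH2:1])C1CC1`, two from the alkene of `[CH2:6]=[CH:4]C=O`. C3 carries the cyclopropyl group, C4 the aldehyde group.

Now the bonds. C9-C6 forms. C1-C4 forms. C2-C3 rises to a double bond. C9-C2, C3-C1 and C6-C4 each drop to a single bond. The result is `O=C[C@H]1CCC=C(C2CC2)C1`, a cyclohexene. The saddle point is exo, with the diene s-cis.

How high is the barrier? And which number do I mean by that word? I fix a convention: what follows is electronic energy at ωB97M-V/def2-TZVP on geometries from B3LYP-D3(BJ)/def2-SVP in the gas phase wherever nothing else is named, with each barrier counted from the separated molecules. In that convention the saddle point has a barrier of 17.7 kcal/mol in electronic energy above the separated molecules at ωB97M-V/def2-TZVP//B3LYP-D3(BJ)/def2-SVP in the gas phase.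

Next I change the kind of energy and keep all else. With the vibrational ground level included I get a barrier of 19.7 kcal/mol in electronic energy with zero-point energy above the separated molecules at ωB97M-V/def2-TZVP//B3LYP-D3(BJ)/def2-SVP in the gas phase. The thermal step leads to a barrier of 18.8 kcal/mol in enthalpy above the separated molecules at ωB97M-V/def2-TZVP//B3LYP-D3(BJ)/def2-SVP in the gas phase. Then comes a barrier of 32.3 kcal/mol in free energy (harmonic, 1 atm) above the separated molecules at ωB97M-V/def2-TZVP//B3LYP-D3(BJ)/def2-SVP in the gas phase. What does the treatment of the low modes do? It leads to a barrier of 32.9 kcal/mol in free energy (low modes after Grimme, 1 atm) above the separated molecules at ωB97M-V/def2-TZVP//B3LYP-D3(BJ)/def2-SVP in the gas phase.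

I stop at the standard state. For a dissolved species it is a fixed reference concentration of one mole per litre in place of the reference pressure of a gas. With that reference and the low modes treated I find a barrier of 31.0 kcal/mol in free energy (low modes after Grimme, 1 M) above the separated molecules at ωB97M-V/def2-TZVP//B3LYP-D3(BJ)/def2-SVP in the gas phase.

Now the level of theory, on the same geometries. Side by side: with the saddle point and the minima on both sides kept as optimised at B3LYP-D3(BJ)/def2-SVP, the barrier in electronic energy above the separated molecules in the gas phase comes to 10.2 kcal/mol at B3LYP-D3(BJ)/def2-SVP, 17.8 kcal/mol at B3LYP/6-31G(d), 13.9 kcal/mol at B3LYP-D3(BJ)/def2-TZVP, 16.4 kcal/mol at M06-2X/def2-TZVP and 17.7 kcal/mol at ωB97M-V/def2-TZVP. Against the geometry's own level, in electronic energy in the gas phase, the change from B3LYP-D3(BJ)/def2-SVP to B3LYP/6-31G(d)//B3LYP-D3(BJ)/def2-SVP raises the barrier, counted from the separated molecules, by 7.6 kcal/mol. Likewise, in electronic energy in the gas phase, the change from B3LYP-D3(BJ)/def2-SVP to B3LYP-D3(BJ)/def2-TZVP//B3LYP-D3(BJ)/def2-SVP raises the barrier, counted from the separated molecules, by 3.7 kcal/mol. And in electronic energy in the gas phase, the change from B3LYP-D3(BJ)/def2-SVP to M06-2X/def2-TZVP//B3LYP-D3(BJ)/def2-SVP raises the barrier, counted from the separated molecules, by 6.2 kcal/mol.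

Then the medium. What does a continuum do to this saddle point? For the polar case, going from the gas phase to the SMD (solvation model based on density) continuum model of acetonitrile at B3LYP-D3(BJ)/def2-SVP, in electronic energy, moves the barrier, counted from the separated molecules, by 0.2 kcal/mol, which counts as about the same. For the other solvent, going from the gas phase to the SMD (solvation model based on density) continuum model of toluene at B3LYP-D3(BJ)/def2-SVP, in electronic energy, moves the barrier, counted from the separated molecules, by 0.2 kcal/mol, which counts as about the same.

One number is still open. I close with a barrier of 30.4 kcal/mol in free energy (harmonic, 1 M) above the separated molecules at ωB97M-V/def2-TZVP//B3LYP-D3(BJ)/def2-SVP in the gas phase.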